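In `O=c1o[cH:1][cH:5][cH:9][cH:8]1`, a six-membered ring, the ring oxygen sits on C1 and the carbonyl carbon on C8, and each of these two atoms carries one hydrogen. In `C/[CH:2]=[CH:6]/Br` C2 carries a methyl group and C6 a bromine atom, and these two groups stand trans across the alkene as drawn. The product side holds one molecule, `C[C@@H:2]1[C@@H:1]2OC(=O)[C@@H:8]([CH:9]=[CH:5]2)[C@H:6]1Br`. As drawn, from left to right, this step is a Diels-Alder reaction of a 2-pyrone with an alkene.

The pyrone supplies the four-carbon chain C1, C5, C9, C8, and the alkene supplies C2 and C6. Two bonds form, C1-C2 and C8-C6: the oxygen-bearing end of the chain bonds to the methyl-bearing alkene carbon, and the end next to the carbonyl carbon bonds to the bromine-bearing one. Of the drawn double bonds, C1-C5 drops to a single bond, C8-C9 drops to a single bond and C6-C2 drops to a single bond, while C9-C5 rises to a double bond. The product is a bridged bicyclic lactone with C1 and C8 as its bridgeheads. Three bridges of two atoms each link them: the ring oxygen with the carbonyl carbon, C5 with C9, and C2 with C6. The drawn product has four stereocentres, at C1, C2, C6 and C8.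

Everything here is at B3LYP-D3(BJ)/def2-SVP in the gas phase, the geometries and harmonic frequencies too; both reaction energies are differences between the separate, relaxed molecules of the two sides, product side less reactant side; the class is one in which two molecules become one; free energies are for ideal gases at 298.15 K, each species at 1 atm. This step has an electronic reaction energy of -26.4 kcal/mol; in free energy it stands at -7.6 kcal/mol: a correction of +18.8 kcal/mol. Two molecules end as one, so free motion has turned into vibration: the entropy term alone comes to +15.3 kcal/mol; the rest of the correction, +3.5 kcal/mol, is zero-point energy and thermal enthalpy. Whatever the class, over 22,021 computed steps in which two molecules become one, the largest with 28 non-hydrogen atoms, around a median of +18.1 kcal/mol, four in five of the corrections lie from +16.1 kcal/mol to +19.7 kcal/mol; for a step whose class is not counted, that gives: electronic reaction energy plus 18.1 kcal/mol, margin 2.0 kcal/mol. That margin comes from the classes counted, most of them cycloadditions, and does not hold for every class: many steps that join two molecules add only about 15 kcal/mol. In this one class 317 steps are counted: median correction +18.8 kcal/mol, four fifths of them between +18.1 kcal/mol and +19.5 kcal/mol; this step lies inside that range. For a further step of the class: add 18.8 kcal/mol to its electronic reaction energy to obtain the one in free energy; margin 0.7 kcal/mol, as far as that range reaches from the median; both margins are on the correction between the two kinds of energy, neither on the level's own error. This step by the coarser rule: -8.3 kcal/mol, against -7.6 kcal/mol from the calculation, a gap of 0.7 kcal/mol, inside that rule's margin of 2.0 kcal/mol. The class's rule on this step: -26.4 kcal/mol plus 18.8 kcal/mol gives -7.6 kcal/mol, which is the computed value to the tenth; of the two the class's rule lands nearer.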